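In the reaction `CC[n:3]1[n:5][c:1](-c2cccc(Cl)c2)[o:9][c:4]1=O>>CC[N-:3][N+:5]#[C:1]c1cccc(Cl)c1.O=[C:4]=[O:9]`, an ethyl group sits on N3, next to the carbonyl carbon C4, and a phenyl ring with a chlorine at its meta position sits on C1. The step drawn here, read from left to right, is a loss of carbon dioxide from a 1,3,4-oxadiazol-2(3H)-one to a nitrile imine. The reactant `CC[n:3]1[n:5][c:1](-c2cccc(Cl)c2)[o:9][c:4]1=O` is a neutral five-membered heterocycle with two nitrogens, one oxygen and two carbons in the ring, and one of those ring carbons bears an exocyclic carbonyl oxygen. Within the ring, N3 is bonded to N5 and C4, C1 to N5 and O9, and O9 to C4. C4 has three neighbours, all heteroatoms: N3, O9 and the carbonyl oxygen. C1 has N5, O9 and the chlorophenyl ring as its neighbours. Two bonds break, C1-O9 and N3-C4, and the loss of these two ring bonds opens the heterocycle into two fragments. No pair of atoms that is unbonded in the reactant is bonded on the product side. One fragment holds C4, O9 and the carbonyl oxygen, and it is the carbon dioxide `O=[C:4]=[O:9]`. In that molecule C4-O9 rises to a double bond, and C4 has only the two oxygens as neighbours. The other product, `CC[N-:3][N+:5]#[C:1]c1cccc(Cl)c1`, is an open chain that is neutral overall and carries two formal charges: a negative one on N3, which bears the ethyl group, and a positive one on N5. In this chain C1-N5 rises to a triple bond, and the chlorophenyl ring stays on C1 as its second neighbour. Both levels are run on one set of geometries, from B3LYP-D3(BJ)/def2-SVP; the energies are electronic, in the gas phase; each reaction energy is taken between the separate, relaxed molecules of the two sides. The reaction energy of this step is 50.0 kcal/mol at B3LYP-D3(BJ)/def2-SVP, 42.1 kcal/mol at B3LYP-D3(BJ)/def2-TZVP: the reaction energy shifts by -7.9 kcal/mol. Within the class, over 111 counted steps, the shift has a median of -7.5 kcal/mol, eight of ten from -7.9 kcal/mol to -6.9 kcal/mol; among those counted, this step lies at the lower end of that span. Given a further step of the class, the reaction energy at B3LYP-D3(BJ)/def2-TZVP is estimated as the one at B3LYP-D3(BJ)/def2-SVP less 7.5 kcal/mol; 0.6 kcal/mol is the margin, that span's farthest reach from its median; that margin is on the change of level alone. On this step: 50.0 kcal/mol less 7.5 kcal/mol gives 42.5 kcal/mol; the calculation at B3LYP-D3(BJ)/def2-TZVP has 42.1 kcal/mol; the difference, 0.4 kcal/mol, is inside the margin.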